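`CO[B:5](OC)[C@H:8]1[CH:1]=[CH:3][CH:7]=[C:6]1OC`

The boron atom B5, with two methoxy groups on it, sits on the ring carbon C8, which also bears a hydrogen and is the one saturated carbon of the ring. One ring neighbour of C8 is C6, which carries a methoxy group of its own and is double-bonded to C7. The other neighbour is C1, which bears a hydrogen and is double-bonded to C3. The step as drawn is `CO[B:5](OC)[C@H:8]1[CH:1]=[CH:3][CH:7]=[C:6]1OC>>CO[B:5](OC)[C@@H:1]1[CH:8]=[C:6](OC)[CH:7]=[CH:3]1`. As drawn, from left to right, this step is a [1,5]-sigmatropic shift of a boryl group around a cyclopentadiene ring. The boron atom ends up on C1, the neighbour of C8 with no methoxy group on it. The B5-C8 bond breaks and the B5-C1 bond forms in the same step. In the ring, C1-C3 and C7-C6 each drop to a single bond, and C8-C6 and C3-C7 each rise to a double bond. C1 is now the saturated ring carbon, bearing a hydrogen and B5, and C8, with its hydrogen, is the double-bond partner of the methoxy-bearing C6.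

The geometries come from B3LYP-D3(BJ)/def2-SVP; the barriers, electronic energies in the gas phase, count from the reactant at its lowest located minimum. This step's barrier reads 14.6 kcal/mol at B3LYP-D3(BJ)/def2-SVP and 16.1 kcal/mol at B3LYP-D3(BJ)/def2-TZVP, a move by +1.5 kcal/mol. Over 61 steps of the class, computed alike, that change has a median of +0.7 kcal/mol; its middle eight tenths run from +0.3 kcal/mol to +1.1 kcal/mol: this step lies over the upper end of that span. Take the barrier at B3LYP-D3(BJ)/def2-SVP of a next step computed alike and add the median of its class; the barrier at B3LYP-D3(BJ)/def2-TZVP should lie within 0.4 kcal/mol of that: the sum lay that near in eight of ten or more of the steps counted. Taken as it is, this step's barrier at B3LYP-D3(BJ)/def2-SVP misses the one at B3LYP-D3(BJ)/def2-TZVP by 1.5 kcal/mol; once the median is added the distance is 0.8 kcal/mol (the sum: 15.3 kcal/mol): outside the allowance. This step is not among the 61 steps counted.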